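The bonds to be made and broken stand in the drawing `COC(=O)CC/[C:8]([CH2:7]CC(=O)OC)=[O+:4]/[O-:9]>>COC(=O)CC/[C:8](=[CH:7]/CC(=O)OC)[O:4][OH:9]`: H7-O9 forms and H7-C7 breaks. As drawn, from left to right, this step is a 1,4-shift of a hydrogen from the syn alkyl group of a carbonyl oxide to its end oxygen. The reactant is this carbonyl oxide, in which C8 carries a double bond to O4 and O4 a single bond to the end oxygen O9, with a formal positive charge on O4 and a formal negative charge on O9. Two arms of the same constitution stand on C8, each made of two methylene groups and a methyl ester at its end. One of these arms begins at C7, a methylene carbon that holds H7 and a second hydrogen; the next carbon along the arm is the methylene group attached to the ester carbonyl. The product is an isomer of the reactant, a neutral molecule with no formal charges. H7 passes from C7 to O9, and O4 and O9 make up a hydroperoxide group on C8. C8-O4 drops to a single bond, and C7-C8 rises to a double bond. The alkene carbon C7 holds one hydrogen and a single methylene group leading to its ester, while the alkene carbon C8 holds O4 and the other arm with its two methylene groups. The geometries come from B3LYP-D3(BJ)/def2-SVP and stay the same at both levels; electronic energies in the gas phase are used throughout; reaction energies are differences between the reactant and the product, each at its lowest located minimum. At M06-2X/def2-TZVP this step's reaction energy is -21.0 kcal/mol; at ωB97M-V/def2-TZVP it is -19.2 kcal/mol; that is a shift of +1.8 kcal/mol. Over 62 counted steps of this class, shifts run from +1.3 kcal/mol to +2.2 kcal/mol in eight cases of ten, with a median of +1.7 kcal/mol; this step, one of those counted, lies inside that span. On a further step of the class, the reaction energy at ωB97M-V/def2-TZVP is estimated as the one at M06-2X/def2-TZVP plus 1.7 kcal/mol, with a margin of 0.5 kcal/mol, that span's farthest reach from its median; it is the shift's spread that the margin measures: how near either level comes to the true value is another matter. On this step: -21.0 kcal/mol plus 1.7 kcal/mol gives -19.3 kcal/mol; the value computed at ωB97M-V/def2-TZVP is -19.2 kcal/mol; the difference, 0.1 kcal/mol, is inside the margin.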